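Two bonds have to be made in `O=C1CC[N+:8](=[CH2:3])[N-:1]1.COC[N:7]=[CH2:6]>>COC[N:7]1[N:1]2C(=O)CC[N:8]2[CH2:3][CH2:6]1`: C3-C6 and N1-N7. None is drawn as breaking, while C3-N8 and C6-N7 each drop to a single bond. The step drawn here, read from left to right, is a 1,3-dipolar cycloaddition of an azomethine imine to an imine. This way round is computed here as a rival to the other one; whether partners of these two kinds take it in an experiment is not said here.

The dipole `O=C1CC[N+:8](=[CH2:3])[N-:1]1` is a five-membered ring of one carbonyl carbon, two methylene carbons, N8 and N1. N8 bears the formal positive charge and is doubly bonded to the methylene carbon C3 outside the ring. N1 bears the formal negative charge and is bonded to N8 and to the carbonyl carbon. C3, N8 and N1 are thus the three atoms of the dipole, with N8 in the middle. The imine `COC[N:7]=[CH2:6]` offers two atoms, C6 and N7, joined by a double bond, and N7 carries the methoxymethyl group. Each new bond joins one end of the dipole to one end of the imine: C3 to the carbon C6, N1 to the nitrogen N7. This closes a new ring of five atoms, N1, N8, C3, C6 and N7, so `COC[N:7]1[N:1]2C(=O)CC[N:8]2[CH2:3][CH2:6]1` is bicyclic, and the new ring and the old one share N8-N1. In the product, neither N8 nor N1 carries a formal charge, C3 and C6 are neighbouring methylene groups, and N7, N1 and N8 form a chain of three nitrogens. The path taken here is the exo one.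

In what follows, energies are given in electronic energy at B3LYP-D3(BJ)/def2-SVP in the gas phase, unless something else is named, and a barrier is counted from the complex of the two partners. In the same way, charges are IAO charges and bond orders are Wiberg bond orders in the IAO basis.

Where does the transition state lie? The transition state lies at 27% of the stretch of the path in which the bonds change. The carbon pair C3 and C6 and the nitrogen pair N1 and N7 are the atoms to look at there: at 27% of the stretch of the path in which the bonds change the electronic energy at B3LYP-D3(BJ)/def2-SVP in the gas phase is 19.6 kcal/mol above the complex of the two partners, with C3-C6 at 1.97 Å (bond order 0.52), N1-N7 at 2.29 Å (0.26).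

How high is the barrier? The step has a barrier of 19.6 kcal/mol in electronic energy above the complex of the two partners at B3LYP-D3(BJ)/def2-SVP in the gas phase. Beside it stands a barrier of 23.3 kcal/mol in electronic energy above the complex of the two partners at ωB97M-V/def2-TZVP//B3LYP-D3(BJ)/def2-SVP in the gas phase.

How far have C3-C6 and N1-N7 come in bond order at the transition state? The two forming bonds have made 39% of their change in bond order at the transition state, on average: by that measure (under 40% early, over 60% late) it is early; where it lies on the way, in per cent of the stretch, is another measure. Along the path the bonds change in one stage.

Then the eye returns to C3, C6, N1 and N7: at 75% of the stretch of the path in which the bonds change the electronic energy at B3LYP-D3(BJ)/def2-SVP in the gas phase is 0.8 kcal/mol below the complex of the two partners, with C3-C6 at 1.55 Å (bond order 0.98), N1-N7 at 1.51 Å (0.89). At 75% of that stretch the path is not yet at its end: the energy there lies 8.3 kcal/mol above the minimum at the product end of the path. The calculation gives a reaction energy of -9.1 kcal/mol in electronic energy between the minima at the two ends of the path at B3LYP-D3(BJ)/def2-SVP in the gas phase.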